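Study note on one step, starting with the groups at the reacting atoms. In `C=[CH:9][C:3](=C)[C@@H:1](N)[NH:8]C`, C1 is a stereocentre carrying a hydrogen, a primary amino group and N8, the nitrogen of a methylamino group, so N8 bears one hydrogen and a methyl group. C1 is joined by a single bond to C3, which carries a terminal methylene through a double bond. C3 also holds C9 by a single bond, and C9 is the inner carbon of a vinyl group, with its own double bond to a terminal methylene. C1 therefore stands next to C3 and bears N8, while C9 stands on the other side of C3. The whole step as drawn: `C=[CH:9][C:3](=C)[C@@H:1](N)[NH:8]C>>C=[C:3]=[CH:1]N.C=[CH:9][NH:8]C`.

A carbon-nitrogen bond forms, a carbon-carbon bond breaks, a carbon-nitrogen bond breaks and a carbon-carbon single bond becomes a double bond: this step and the other members of its class, steps that start from one molecule, taken from two public data sets and computed anew, share this pattern of bonds. The sorting looks at the changing bonds and at which of them share an atom, at nothing beyond in the molecule; the members hold up to 10 non-hydrogen atoms.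

For this molecule, the nitrogen changes its carbon partner: C1-N8 breaks and N8-C9 forms. C9 parts from the allyl-type carbon skeleton as C3-C9 breaks, and C1-C3 rises to a double bond. At the saddle point, C1, C3, C9 and N8 form a ring of four atoms. One molecule becomes two. `C=[C:3]=[CH:1]N` is an allene: C3 now stands between two double bonds, one to C1 and one to its methylene carbon, and C1 bears the amino group and a hydrogen, with no stereocentre left. `C=[CH:9][NH:8]C` is new in its N8-C9 bond: the methylamino nitrogen now bears the vinyl group.

The two barriers are taken from the minimum at the reactant end of the path; one level serves throughout, B3LYP-D3(BJ)/def2-SVP, for geometries and harmonic frequencies too; free energies are for an ideal gas at 1 atm, 298.15 K; in this class one molecule passes through the saddle point. A free energy of activation holds more than the electronic barrier: the changes in zero-point energy and thermal enthalpy, and the entropy change times minus the temperature. This step's barrier: 73.5 kcal/mol in electronic energy, 71.5 kcal/mol in free energy; the correction is -2.0 kcal/mol. Counted over 387 of the class's steps, the correction has a median of -1.9 kcal/mol; the middle four fifths reach from -3.4 kcal/mol to -0.8 kcal/mol; the step told here lies inside that range. To estimate a further step of this class, take 1.9 kcal/mol off its electronic barrier and expect to be within 1.5 kcal/mol, as for at least four in five counted steps. Applied here the rule yields 71.6 kcal/mol, the calculation 71.5 kcal/mol; that leaves 0.1 kcal/mol, which is inside the margin.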